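The reactant is an open chain in which an imine carbon is bonded to the inner carbon of a terminal methylene unit, and that carbon is bonded in turn to an enol carbon bearing a hydroxyl group and doubly bonded to a methyl-substituted carbon. The product holds an allene that includes the hydroxyl-bearing carbon.

`[H]/N=[CH:8]/[C:9](=C)/[C:7](O)=[CH:5]\C>>[H]/N=[CH:8]/[C@@H:5](C)[C:7](O)=[C:9]=C`

C8-C5 forms and C9-C8 breaks; the imine group migrates along the chain.

Reactant end of the path, transition state, product end: in that order, the labelled atoms' IAO charges, at B3LYP-D3(BJ)/def2-SVP, in e: C8 0.06, 0.11, 0.07; C9 -0.03, -0.14, -0.10; C7 0.19, 0.31, 0.17; C5 -0.20, -0.17, -0.12.

C7 is the carbon that carries the hydroxyl group and lies between the two termini of the migration, and of the three places it is at the transition state that C7 is most positive: by 0.12 e against the reactant end of the path, by 0.14 e against the product end. C9 is the carbon that bears the terminal methylene group and releases the imine carbon; among the labelled atoms C9 has become more negative by 0.11 e on the way to the transition state, more than any other. Summed without regard to sign, the charge on the labelled atoms is larger at the transition state than at either end of the path.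

The Wiberg bond orders (IAO basis, at B3LYP-D3(BJ)/def2-SVP) of the bonds that change, again at the reactant end of the path, the transition state and the product end: C8-C5 0.01, 0.48, 0.98; C9-C8 1.07, 0.47, 0.02; C7-C9 1.04, 1.16, 1.80; C7-C5 1.73, 1.16, 0.97.

The imine carbon C8 is bonded to C9 in the reactant and to C5 in the product, and the reacting atoms form a ring of four atoms at the transition state. For the bond to the old partner and the bond to the new one, none of the bonds that form or break is clearly ahead at the transition state: each has gone through 49% to 57% of its change in bond order.

Reactant end of the path, transition state, product end: in that order, the sum of the Wiberg orders of the changing bonds that end at one atom: C7 (C7-C9 and C7-C5): 2.77, 2.32, 2.77, the transition state's the lowest of the three; C9 (C9-C8 and C7-C9): 2.11, 1.63, 1.82, the transition state's the lowest of the three.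

Where a labelled carbon or hydrogen atom with two or more changing bonds is more positive at the transition state than at either end of the path, the sum of these bonds' orders is lowest at the transition state, by 0.10 or more against both ends, in 84 of every 100 such atoms in the steps computed for this set as this one was, neither lowest nor highest by that much in 15, and highest in 1; C7 belongs to the 84 with the lowest sum at the transition state.

For this migration of the imine group from C9 to C5, the calculation gives a barrier in electronic energy above the minimum at the reactant end of the path at ωB97M-V/def2-TZVP//B3LYP-D3(BJ)/def2-SVP in the gas phase that comes to 90.6 kcal/mol.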